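From `COC(=O)[C:3](S(C)(=O)=O)=[N+:8]=[N-:5].c1coc(C[C:7]#[CH:6])n1>>COC(=O)[C@@:3]1(S(C)(=O)=O)[N:8]=[N:5][CH:6]=[C:7]1Cc1ncco1`, the bonds to be made are C3-C7 and N5-C6. The step drawn here, read from left to right, is a 1,3-dipolar cycloaddition of a diazo compound to an alkyne. One reactant, `COC(=O)[C:3](=[N+:8]=[N-:5])S(C)(=O)=O`, is built around C3, which carries a methyl ester group, a methylsulfonyl group and the diazo unit; C3 is doubly bonded to N8, N8 is doubly bonded to N5, N8 bears a formal positive charge and N5 a formal negative charge. The other reactant, `[CH:6]#[C:7]Cc1ncco1`, is a terminal alkyne: C6 carries one hydrogen and is triply bonded to C7, and a methylene group links C7 to the carbon between the oxygen and the nitrogen of an oxazole ring. The product, `COC(=O)[C@@:3]1(S(C)(=O)=O)[N:8]=[N:5][CH:6]=[C:7]1Cc1ncco1`, contains a five-membered ring of C3, N8, N5, C6 and C7, with a nitrogen-nitrogen double bond between N8 and N5 and neither formal charge left. C3-C7 joins the diazo carbon to the internal alkyne carbon, and N5-C6 joins the terminal nitrogen to the terminal alkyne carbon. C3-N8 drops to a single bond, C7-C6 is a ring double bond in place of the triple bond, and no bond between two atoms is lost entirely. On the product side C3 carries four different groups, the ester group, the methylsulfonyl group, N8 and C7, and the product is drawn with one configuration at this centre. A reaction energy is the difference between the separate, relaxed molecules of the two sides; the energies are electronic, in the gas phase; the two levels differ in how the energy is computed, not in the structures: the geometries are those of B3LYP-D3(BJ)/def2-SVP. For this step the calculation gives a reaction energy of -44.1 kcal/mol at M06-2X/def2-TZVP and of -49.8 kcal/mol at ωB97M-V/def2-TZVP: a shift of -5.7 kcal/mol. For this class (479 counted steps), the same change of level shifts the reaction energy by -5.3 kcal/mol in the median, by -6.2 kcal/mol to -4.4 kcal/mol in eight of ten; this step is among those counted and lies inside that span. With a further step of this class in hand, the estimate of the reaction energy at ωB97M-V/def2-TZVP is the value at M06-2X/def2-TZVP less 5.3 kcal/mol, give or take 0.9 kcal/mol (how far that span reaches from its median); such a margin covers the move from one level to the other and says nothing of the error left at the second. For this step the rule yields -44.1 kcal/mol less 5.3 kcal/mol, that is -49.4 kcal/mol; the calculation at ωB97M-V/def2-TZVP has -49.8 kcal/mol, a gap of 0.4 kcal/mol, inside the margin.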